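In the step `Clc1ccc(S[C:5]([O:3][CH2:1][CH:4]=[CH2:6])=[S:2])cc1>>Clc1ccc(S[C:5](=[O:3])[S:2][CH2:6][CH:4]=[CH2:1])cc1`, an allyl group sits on O3 of the reactant and a doubly bonded sulfur, S2, sits on C5, the carbon next to O3. The step drawn here, read from left to right, is a [3,3] rearrangement of an O-allylic thiono compound to the S-allylic thiolo compound, drawn as one step. The reactant, `[CH2:6]=[CH:4][CH2:1][O:3][C:5](=[S:2])Sc1ccc(Cl)cc1`, is a dithiocarbonate whose central carbon C5 also carries a sulfur atom bearing a para-chlorophenyl ring, with the chlorine opposite that sulfur. The allyl chain runs from C1, the methylene attached to O3, through the methine C4 to the terminal methylene C6, which is doubly bonded to C4. The product, `[CH2:1]=[CH:4][CH2:6][S:2][C:5](=[O:3])Sc1ccc(Cl)cc1`, is again a dithiocarbonate, now with a carbonyl group at C5 and the allyl chain attached through sulfur S2. The point of attachment is C6, and C1 is now the terminal methylene. One bond is new on the product side: S2-C6 forms, joining the sulfur to the chain. One bond is gone: O3-C1 breaks, detaching the chain from oxygen. C5-O3 rises to a double bond and S2-C5 drops to a single bond. In the chain, C1-C4 rises to a double bond and C4-C6 drops to a single bond. Neither chain end carries a substituent: C1 and C6 bear hydrogens alone. Geometries, harmonic frequencies and energies are all computed at B3LYP-D3(BJ)/def2-SVP in the gas phase; both reaction energies are differences between the reactant and the product, each at its lowest located minimum, product side less reactant side; in this class one molecule becomes another; free energies are for ideal gases at 298.15 K, each species at 1 atm. For this step the calculation gives a reaction energy of -12.4 kcal/mol in electronic energy and of -13.3 kcal/mol in free energy: its correction is -0.9 kcal/mol. -0.3 kcal/mol is the entropy term by itself: with the count of molecules unchanged, translation carries over and rotation nearly so; zero-point energy and thermal enthalpy make up the other -0.6 kcal/mol of the correction. For the 14,077 computed steps of whatever class in which one molecule becomes another, the largest with 26 non-hydrogen atoms, 0.0 kcal/mol is the median correction, and from -1.7 kcal/mol to +2.8 kcal/mol lie four in five; without a class to go by, the estimate is the electronic reaction energy itself, give or take 2.8 kcal/mol. In this one class 344 steps are counted: median correction -1.0 kcal/mol, four fifths of them between -1.8 kcal/mol and -0.2 kcal/mol; the step told here stands inside that range. For a further step of the class: take 1.0 kcal/mol off its electronic reaction energy to obtain the one in free energy; margin 0.8 kcal/mol, as far as that range reaches from the median; a margin here is on the correction alone, not on the reaction energy's own accuracy. Here the rule by the count of molecules leaves -12.4 kcal/mol as it stands, and the calculation gives -13.3 kcal/mol: a gap of 0.9 kcal/mol, inside that rule's margin of 2.8 kcal/mol. The class's rule, worked likewise: -12.4 kcal/mol less 1.0 kcal/mol gives -13.4 kcal/mol, 0.1 kcal/mol from the computed -13.3 kcal/mol, inside the class's margin of 0.8 kcal/mol; on this step the class's rule is the closer of the two.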